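`C[CH2:3][OH:1].CCOC(C)(C)[CH:4]=[O:9]`

C3 of `C[CH2:3][OH:1]` carries a methyl group, the hydroxyl group O1-H1 and the hydrogen H3. C4 of `CCOC(C)(C)[CH:4]=[O:9]` is an aldehyde carbon, double-bonded to O9. Next to C4 sits a carbon with no hydrogen of its own, and it bears two methyl groups and an ethoxy group.

What does the drawing ask of these two molecules? The whole change reads `C[CH2:3][OH:1].CCOC(C)(C)[CH:4]=[O:9]>>C[CH:3]=[O:1].CCOC(C)(C)[CH2:4][OH:9]`. As drawn, from left to right, this step is an uncatalysed transfer of two hydrogens from an alcohol to a carbonyl group. H3-C3 breaks and H3-C4 forms. O1-H1 breaks and H1-O9 forms. Two bonds form and two break. On the carbonyl side of the scheme, C3-O1 rises to a double bond and C4-O9 drops to a single bond.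

What should the structures alone lead one to think of the climb? The forecaster reasoned that with no metal or acid nothing would polarise the carbonyl. It reasoned that the hydrogen passing between the two carbons would go as a hydride-like species through a cyclic arrangement with poor orbital overlap. The forecaster expected the substituted carbon beside C4 to impede the approach of the alcohol and push the barrier up further.

And the balance of the step? The forecaster reasoned that the two halves would nearly cancel. It reasoned that one carbonyl and one hydroxyl would be lost and one of each made. The forecaster thought the ether oxygen near C4 would slightly destabilise the aldehyde relative to the product alcohol. The products were expected to lie slightly below the reactants.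

How high is the barrier? The setting, unless another is named: electronic energy, ωB97M-V/def2-TZVP//B3LYP-D3(BJ)/def2-SVP, the gas phase, with a barrier measured from the separated molecules. The calculation arrives at a barrier of 27.3 kcal/mol at ωB97M-V/def2-TZVP//B3LYP-D3(BJ)/def2-SVP in the gas phase, in electronic energy, above the separated molecules. The blind forecast of 42.0 kcal/mol for the barrier in electronic energy above the separated molecules at ωB97M-V/def2-TZVP//B3LYP-D3(BJ)/def2-SVP in the gas phase proved 14.7 kcal/mol too high.

From where is that climb counted? The separated molecules are one zero, and the complex that the two partners form is another. Seen from the complex, the saddle point stands at a barrier of 33.5 kcal/mol at ωB97M-V/def2-TZVP//B3LYP-D3(BJ)/def2-SVP in the gas phase, in electronic energy, above the complex of the two partners.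

How far apart do the two zeros lie at the level of the geometry? Counted from the complex of the two partners the barrier in electronic energy at B3LYP-D3(BJ)/def2-SVP in the gas phase is 10.9 kcal/mol higher than counted from the separated molecules. One caution: in a basis of this size each partner borrows the other's basis functions once the two are close, which lowers the complex and the transition state by a few kcal/mol against the separated molecules (basis-set superposition).

What do other levels make of the same structures? Keeping the structures of the saddle point and of the minima on both sides as B3LYP-D3(BJ)/def2-SVP gave them, the barrier in electronic energy above the separated molecules in the gas phase is 16.7 kcal/mol at B3LYP-D3(BJ)/def2-SVP, 23.9 kcal/mol at B3LYP-D3(BJ)/def2-TZVP, 26.1 kcal/mol at M06-2X/6-311+G(d,p), 26.1 kcal/mol at M06-2X/def2-TZVP and 27.3 kcal/mol at ωB97M-V/def2-TZVP.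

Each of these can also be read as a distance from the level of the geometry. With B3LYP-D3(BJ)/def2-SVP as the reference, B3LYP-D3(BJ)/def2-TZVP//B3LYP-D3(BJ)/def2-SVP gives a barrier, counted from the separated molecules, that is 7.2 kcal/mol higher, in electronic energy in the gas phase. Next comes the first of the two other cases: with B3LYP-D3(BJ)/def2-SVP as the reference, M06-2X/6-311+G(d,p)//B3LYP-D3(BJ)/def2-SVP gives a barrier, counted from the separated molecules, that is 9.4 kcal/mol higher, in electronic energy in the gas phase. The second reads alike in form: with B3LYP-D3(BJ)/def2-SVP as the reference, M06-2X/def2-TZVP//B3LYP-D3(BJ)/def2-SVP gives a barrier, counted from the separated molecules, that is 9.4 kcal/mol higher, in electronic energy in the gas phase.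

What does a surrounding continuum do to the climb? The barrier, counted from the separated molecules, rises by 2.8 kcal/mol on the way from the gas phase into a conductor-like polarizable continuum model of acetonitrile, at B3LYP-D3(BJ)/def2-SVP, in electronic energy. The second model of that medium gives its own figure: the barrier, counted from the separated molecules, rises by 2.5 kcal/mol on the way from the gas phase into the SMD (solvation model based on density) continuum model of acetonitrile, at B3LYP-D3(BJ)/def2-SVP, in electronic energy. The barrier, counted from the separated molecules, rises by 1.7 kcal/mol on the way from the gas phase into a conductor-like polarizable continuum model of toluene, at B3LYP-D3(BJ)/def2-SVP, in electronic energy. The other model of this medium stands beside it: the barrier, counted from the separated molecules, rises by 1.9 kcal/mol on the way from the gas phase into the SMD (solvation model based on density) continuum model of toluene, at B3LYP-D3(BJ)/def2-SVP, in electronic energy.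

Where does the step lead? The path has a reaction energy of -2.1 kcal/mol at B3LYP-D3(BJ)/def2-SVP in the gas phase, in electronic energy, between the minima at the two ends of the path. The path also has a reaction energy of -2.3 kcal/mol at ωB97M-V/def2-TZVP//B3LYP-D3(BJ)/def2-SVP in the gas phase, in electronic energy, between the minima at the two ends of the path. The step has a reaction energy of -3.3 kcal/mol at ωB97M-V/def2-TZVP//B3LYP-D3(BJ)/def2-SVP in the gas phase, in electronic energy, between the separate, relaxed molecules of the two sides. The blind forecast of -3.0 kcal/mol for the reaction energy in electronic energy between the separate, relaxed molecules of the two sides at ωB97M-V/def2-TZVP//B3LYP-D3(BJ)/def2-SVP in the gas phase proved 0.3 kcal/mol too high, which counts as a hit.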